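At the reactant end of the path stands `[H]/N=[c:1]1/[c:5](N)[c:7](N)[c:6]1=O`, a four-membered carbon ring with every ring bond still in place. C1 carries the exocyclic imine nitrogen, C6 the carbonyl oxygen, and C5 and C7 each bear an amino group. Around the ring, C1 is joined to C5, C5 to C7, C7 to C6, and C6 back to C1. The product `N=[C:1]=[C:5](N)[C:7](N)=[C:6]=O` is an open chain that holds the same four carbons in the same sequence, with C1 at one end as the central carbon of a ketenimine unit and C6 at the other end as the central carbon of a ketene unit. The whole step is `[H]/N=[c:1]1/[c:5](N)[c:7](N)[c:6]1=O>>N=[C:1]=[C:5](N)[C:7](N)=[C:6]=O`.

Reading the two drawings side by side, C6-C1 breaks, and this is the only bond that is cut. No new bond appears between atoms that were unconnected. The other three ring bonds, C6-C7, C7-C5 and C1-C5, stay in place as connections, and they are affected in their bond orders. The four reacting atoms form a ring of four atoms at the transition state, which is the carbon ring itself.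

Three questions are open. How long is C6-C1 at the points where the energy can be read, and what is left of it there? Where on the path does the transition state lie? And do the bond changes come in one stage or in several?

Two conventions are needed for what follows. For the energies, barriers are counted from the minimum at the reactant end of the path; unless something else is named they are given in electronic energy, in the gas phase, at B3LYP-D3(BJ)/def2-SVP. For the bonds, by bond order is meant the Wiberg bond order in the IAO basis.

The place to look is the bond between the imine carbon and the carbonyl carbon, at the start of the stretch: at 2% of the stretch of the path in which the bonds change the electronic energy at B3LYP-D3(BJ)/def2-SVP in the gas phase is 9.8 kcal/mol above the minimum at the reactant end of the path, with C6-C1 at 1.59 Å (bond order 0.87).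

On the manner of the change, the computed path is explicit: along the path the bonds change in one stage. For the breaking bond itself, C6-C1 reaches half of its change at 61% of the stretch of the path in which the bonds change.

Next comes the location of the saddle point. In the calculation, the transition state lies at 84% of that stretch, and judged by how far the bond changes have come, the transition state is late. The climb to it comes out as a barrier of 43.0 kcal/mol in electronic energy above the minimum at the reactant end of the path at B3LYP-D3(BJ)/def2-SVP in the gas phase. A single-point energy on the same geometries yields a barrier of 45.6 kcal/mol in electronic energy above the minimum at the reactant end of the path at ωB97M-V/def2-TZVP//B3LYP-D3(BJ)/def2-SVP in the gas phase.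

What remains to be inspected is the separation of the two chain ends beyond the saddle point, close to the end of the stretch, where at 99% of the stretch of the path in which the bonds change the electronic energy at B3LYP-D3(BJ)/def2-SVP in the gas phase is 41.4 kcal/mol above the minimum at the reactant end of the path, with C6-C1 at 2.61 Å (bond order 0.09).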